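What has to happen to the bonds in `C1C[O:9][CH2:8][CH2:2]O1>>C(C[O+:9]=[CH-:8])O[CH3:2]`, and how far is the barrier of this step corrected?

Start with the bonds to be made and broken: C2-H8 forms, C8-H8 breaks and C8-C2 breaks. This step is classed by the bonds that change in it: a carbon-hydrogen bond forms, a carbon-carbon bond breaks, a carbon-hydrogen bond breaks and a carbon-oxygen single bond becomes a double bond; the other members are steps that start from one molecule, taken from two public data sets and computed anew, that share this pattern. Of a structure only the changing bonds, and which of them have an atom in common, decide on membership; 10 non-hydrogen atoms is the largest member's size.

Now the molecules themselves. The reactant, `C1C[O:9][CH2:8][CH2:2]O1`, is a saturated six-membered ring of four carbons and two oxygens, with two carbons between the oxygens on either path round the ring. The reacting stretch of that ring runs from O9 through C8 to C2, and C2 is bonded to the second ring oxygen. C8 bears two hydrogens, H8 and one other, and C2 bears two hydrogens as well. No atom of the reactant carries a formal charge. O9-C8 rises to a double bond. The product, `[CH-:8]=[O+:9]CCO[CH3:2]`, is an open chain: C2 is now a methyl group with three hydrogens on the second oxygen, O9 bears a formal positive charge, and C8 bears a formal negative charge and one hydrogen. At the saddle point, three of the four named atoms form a ring, and the other labelled atom lies outside it.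

The two barriers are taken from the minimum at the reactant end of the path; one level serves throughout, B3LYP-D3(BJ)/def2-SVP in the gas phase, for geometries and harmonic frequencies too; in this class one molecule passes through the saddle point. The energy that vibrations keep at absolute zero, the zero-point energy, differs between starting point and saddle point: that difference is added to the electronic barrier. This step's barrier: 87.3 kcal/mol in electronic energy, 82.4 kcal/mol with zero-point energy; the correction is -4.9 kcal/mol. 199 steps counted for the class: a median correction of -4.3 kcal/mol, four in five between -5.3 kcal/mol and -3.2 kcal/mol; this step's correction lies inside that range. Taking 4.3 kcal/mol off the electronic barrier of each of these steps gave the one with zero-point energy to within 1.1 kcal/mol in at least four cases in five: the margin to keep. On this step the rule predicts 83.0 kcal/mol, the calculation finds 82.4 kcal/mol, 0.6 kcal/mol away, inside the margin.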